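How close does a forecast made from the structures alone come to the calculation for this step?

Begin with what the forecaster could see, and what it could not. The forecaster saw the structures and the bonds that change, and it saw no number from the calculation. The drawn reaction is `FC(F)(F)c1cccc([CH2:4][OH:9])c1.C1C[C:7](=[O:8])C1>>FC(F)(F)c1cccc([CH:4]=[O:9])c1.C1C[CH:7]([OH:8])C1`.

The step drawn here, read from left to right, is an uncatalysed transfer of two hydrogens from an alcohol to a carbonyl group.

Partner A is `[OH:9][CH2:4]c1cccc(C(F)(F)F)c1`, which bears H4, C4, H9 and O9, and partner B is `[O:8]=[C:7]1CCC1`, which bears C7 and O8. Partner A carries a trifluoromethyl group on its benzene ring. Partner B is a ketone whose ring has four atoms. In the drawing, C4 bears H4 and O9, O9 bears H9, and C7 is double-bonded to O8. H4-C4 and O9-H9 break, while H4-C7 and H9-O8 form. C4-O9 rises to a double bond and C7-O8 drops to a single bond.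

The forecaster reasoned that no metal or acid would be present to polarize anything. It argued that the two partners would have to carry the whole burden of activation themselves. It also reasoned that H4 would have a long carbon-to-carbon gap to cross. O8 was thought to be only weakly basic toward O9-H9. The aryl ring on C4 was thought to help through conjugation, and the forecaster judged that the trifluoromethyl group would partly cancel that help. The carbonyl carbon of the four-membered ring should be eager to become tetrahedral, and that would lower the cost of adding H4 to C7. The forecaster concluded that these substituent effects would help only a little. It then inferred a single value for the barrier.

The forecaster turned next to the geometry. It reasoned that the passage of H9 between the two oxygens would be nearly symmetric in energy. H9 should sit roughly midway, bonded to both O9 and O8. The forecaster expected H9 to lie slightly closer to O8 because O8 should gain basicity with the arrival of H4 at C7. The forecaster concluded that a balanced drive and a symmetric cyclic arrangement would place the transition state centrally between reactants and products.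

Now we can open the calculation. What follows is electronic energy at ωB97M-V/def2-TZVP on geometries from B3LYP-D3(BJ)/def2-SVP in the gas phase, with each barrier counted from the separated molecules, wherever nothing else is named. For this step the calculation gives a 28.3 kcal/mol barrier in electronic energy above the separated molecules at ωB97M-V/def2-TZVP//B3LYP-D3(BJ)/def2-SVP in the gas phase. The blind forecast of 42.0 kcal/mol for the barrier in electronic energy above the separated molecules at ωB97M-V/def2-TZVP//B3LYP-D3(BJ)/def2-SVP in the gas phase was 13.7 kcal/mol too high. The two sides of the reaction are separated by a reaction energy that comes to 2.3 kcal/mol in electronic energy between the separate, relaxed molecules of the two sides at ωB97M-V/def2-TZVP//B3LYP-D3(BJ)/def2-SVP in the gas phase.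

Take the oxygen side of the geometry next. The optimised path begins with an O9-H9 distance of 0.97 Å at the reactant end of the path and arrives at an O9-H9 distance of 1.19 Å at the transition state. The forecast of 1.24 Å for O9-H9 was 0.05 Å too long, which counts as a hit. The other oxygen has its own pair of values, an H9-O8 distance of 0.97 Å at the product end of the path and an H9-O8 distance of 1.20 Å at the transition state. The forecast of 1.18 Å for H9-O8 was 0.02 Å too short, which counts as a hit. On the carbon side, the same saddle point has an H4-C4 distance of 1.34 Å and an H4-C7 distance of 1.33 Å.

Lengths alone leave open how far each bond has come, so we need bond orders as well. Charges are IAO charges and bond orders are Wiberg bond orders in the IAO basis, at B3LYP-D3(BJ)/def2-SVP. The bond order of H4-C7 at the transition state, 0.46, and that of H9-O8, 0.43, are about the same, and the bond order of H4-C4 at the transition state, 0.46, and that of O9-H9, 0.44, are about the same. The two carbon-oxygen bonds show a C4-O9 bond order of 1.30 at the transition state and a C7-O8 bond order of 1.32. Charge moves between the molecules as well: partner A has given up 0.19 e of charge at the transition state, and partner B has taken up 0.19 e of charge at the transition state. Among the orbitals of the two partners, the gap from the HOMO of partner A to the LUMO of partner B at B3LYP-D3(BJ)/def2-SVP, 6.5 eV, is larger than the gap from the HOMO of partner B to the LUMO of partner A at B3LYP-D3(BJ)/def2-SVP, 5.7 eV.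

Last comes the overall look of the saddle point. On average the four forming and breaking bonds stand at 50% of their change in bond order at the transition state, with a synchronicity of 0.99 at the transition state. H4-C7, H9-O8, H4-C4 and O9-H9 are about equally far along at the transition state, and along the path the bonds change in one stage. The blind forecast that the transition state would be central holds: the transition state is central.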